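`[CH:4]#[N+:1][NH-:9].c1cc([C:8]#[CH:2])ccn1>>c1cc(-[c:8]2[cH:4][n:1][nH:9][cH:2]2)ccn1`

`[CH:4]#[N+:1][NH-:9].c1coc([C:8]#[CH:2])n1>>c1coc(-[c:8]2[cH:4][n:1][nH:9][cH:2]2)n1`

Each of the two reactions drawn here, read from left to right, is a 1,3-dipolar cycloaddition of a nitrile imine to an alkyne.

The same nitrile imine goes into the 4-pyridyl member and the oxazol-2-yl member. C4 carries a hydrogen and is triple-bonded to N1, which carries the formal plus charge. N1 is joined to N9, which carries a hydrogen and the formal minus charge. The other partner in each reaction is a terminal alkyne, with a hydrogen on C2 and a ring group on C8. Two bonds form, the same two in both reactions: C4-C8 and N9-C2. No bond breaks as drawn. C4-N1 and C8-C2 are triple bonds in the reactants and ring bonds in the products.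

The one change is the group on C8. In the 4-pyridyl member it is a six-membered pyridine ring, bonded to C8 through the carbon opposite its ring nitrogen. In the oxazol-2-yl member it is a five-membered oxazole ring, bonded to C8 through the carbon between its ring oxygen and ring nitrogen. In both, the group sits directly on an atom that gains a bond. Each product is a pyrazole, with the ring atoms C8, C4, N1, N9 and C2 in that order, the hydrogen still on N9 and the group still on C8.

The two barriers have the same kind of zero: the separated molecules; which barrier is the lower is said only for gaps over 1.0 kcal/mol; the energies in both media rest on the geometries optimised in the gas phase; all barriers here are electronic energies from one level, B3LYP-D3(BJ)/def2-SVP.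

In the gas phase the barrier is 6.2 kcal/mol for the 4-pyridyl member and 2.4 kcal/mol for the oxazol-2-yl member; the gap is 3.8 kcal/mol, and the lower barrier is the oxazol-2-yl member's.

For the 4-pyridyl member the barrier in a conductor-like polarizable continuum model of acetonitrile is 8.1 kcal/mol, for the oxazol-2-yl member it is 5.6 kcal/mol; the gap is 2.5 kcal/mol, and the lower barrier is the oxazol-2-yl member's.

With the change of medium the 4-pyridyl member's barrier moves by +1.9 kcal/mol and the oxazol-2-yl member's by +3.2 kcal/mol; the gap, the oxazol-2-yl member's barrier less the 4-pyridyl member's, goes from -3.8 kcal/mol to -2.5 kcal/mol: a move of 1.3 kcal/mol.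

Taking the counted pairs of the class together, 83 pairs of 97 reactions, the sizes of the moves have these medians: 2.0 kcal/mol for a barrier, 0.3 kcal/mol for a gap; for eight of ten gaps the move is 0.8 kcal/mol or less; where the gap is called in the gas phase, in 36 pairs, the order holds in the conductor-like model of acetonitrile in 30, turns in none and is too close to call in 6; this pair is one of those counted.

With a further pair of the class in view, what the gap is in the gas phase serves as the estimate in the conductor-like model of acetonitrile, and eight of ten stay within 0.8 kcal/mol of that; the barriers themselves move at least twice as far: 2.0 kcal/mol in the median against 0.3 kcal/mol; these numbers are on the change of medium alone, not on how true the continuum model is.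

The gap of this pair moves by 1.3 kcal/mol, which lies beyond the 0.8 kcal/mol that covers eight cases of ten; the oxazol-2-yl member has the lower barrier in the gas phase and in the conductor-like model of acetonitrile alike: the order holds.

How often such an estimate holds was counted on some computed cases of the class; for further cases it may hold less often.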